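Across `[Cl:4][C:7][Cl:5].COc1ccc(C(C)(C)[C:3]#[CH:9])cc1>>COc1ccc(C(C)(C)[C:3]2=[CH:9][C@@:7]2([Cl:4])[Cl:5])cc1` the bonds to make are C7-C9 and C7-C3, and no bond has to break. The step drawn here, read from left to right, is an addition of a singlet carbene to an alkyne (a cyclopropene forms).

The carbene partner is dichlorocarbene, `[Cl:4][C:7][Cl:5]`: a single carbon, C7, carrying two chlorine atoms, Cl4 and Cl5, and nothing else. C7 has just these two neighbours as drawn, and neither partner carries a formal charge.

The other partner is a terminal alkyne, `[CH:9]#[C:3]C(C)(C)c1ccc(OC)cc1`. Its triple bond runs between C3 and C9. C9 is the end of the chain and carries one hydrogen, which is its only other neighbour. C3 is the inner alkyne carbon, and its other neighbour is a quaternary carbon. That quaternary carbon bears two methyl groups and a benzene ring, and it has no hydrogen of its own. The benzene ring is therefore two bonds away from C3. The ring also carries a methoxy group, para to the quaternary carbon, and that oxygen is attached to a methyl group. Neither the methoxy group nor the two methyl groups take part in the bond changes as drawn.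

The product is `COc1ccc(C(C)(C)[C:3]2=[CH:9][C:7]2([Cl:4])[Cl:5])cc1`, and what is new in it is a three-membered carbon ring containing a double bond. The members of that ring are C3, C9 and C7. C7-C9 and C7-C3 are the new bonds, and C9-C3 is the ring's double bond, where the alkyne had its triple bond. C7 now bears both chlorine atoms, C9 its hydrogen, and C3 the quaternary carbon.

Both barriers are electronic energies in the gas phase, counted from the complex of the two partners, on geometries from B3LYP-D3(BJ)/def2-SVP. The two molecules first bind to a complex that lies 5.0 kcal/mol below them at M06-2X/def2-TZVP; from the separated molecules the saddle point stands at 1.1 kcal/mol: the barriers here count from the complex, where the climb starts. +0.7 kcal/mol: by so much this step's barrier moves from M06-2X/def2-TZVP, 6.1 kcal/mol, to ωB97M-V/def2-TZVP, 6.8 kcal/mol. The 111 steps of its class computed alike show +0.9 kcal/mol in the median for that change, eight of ten between +0.4 kcal/mol and +1.6 kcal/mol: this step lies inside that span. In eight of ten or more of these steps the class's median, added to the barrier at M06-2X/def2-TZVP, gave the barrier at ωB97M-V/def2-TZVP to within 0.7 kcal/mol: on a next step of the class computed alike allow for that much. On this step itself 6.1 kcal/mol with the median added gives 7.0 kcal/mol, 0.2 kcal/mol from the 6.8 kcal/mol at ωB97M-V/def2-TZVP: within that allowance; taken as it is, the barrier at M06-2X/def2-TZVP misses that at ωB97M-V/def2-TZVP by 0.7 kcal/mol; this step is one of the 111 steps counted.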